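Which bonds have to be made and broken, named by their labels, in `CC(=O)O[C:4](=[CH2:5])[CH2:9][O:8][C:1](C)=[S:2]>>CC(=O)O[C:4]([CH2:5][S:2][C:1](C)=[O:8])=[CH2:9]`?

The step drawn here, read from left to right, is a [3,3] rearrangement of an O-allylic thiono compound to the S-allylic thiolo compound, drawn as one step.

The bond to be made is S2-C5, between the sulfur and a methylene end. The bond to be broken is O8-C9, between the oxygen and the other methylene carbon.

What does the reactant hold around these atoms? C1 carries a methyl group, a double bond to S2 and a single bond to O8. O8 is joined to C9, and C9 to C4, which has a double bond to C5. C4 also carries an acetoxy group, bound through its oxygen. C5 and C9 each carry two hydrogens.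

What becomes of the remaining bonds of the drawing? C1-O8 rises to a double bond and S2-C1 drops to a single bond. At C1 the product has a carbonyl group, with O8 as its oxygen. C9-C4 rises to a double bond and C4-C5 drops to a single bond. C9 is the methylene end of the product's carbon-carbon double bond.

One level serves throughout, B3LYP-D3(BJ)/def2-SVP, and the energies are electronic; the zero of every barrier is the reactant at its lowest located minimum; nothing was optimised in a solvent model: the gas-phase geometries are kept, and the energy in such a model is computed on them as they are.

From the gas phase to a conductor-like polarizable continuum model of toluene this step's barrier goes from 31.8 kcal/mol to 30.6 kcal/mol; the shift with the change of medium is -1.2 kcal/mol.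

Among the steps counted for the class, 367 in all, the median of the shifts is -0.9 kcal/mol, and -1.3 kcal/mol to -0.3 kcal/mol is the span of eight in ten; this step is one of the counted; it lies within that span.

As for a further step of this class, its barrier in the gas phase less 0.9 kcal/mol stands for the one in the conductor-like model of toluene; the margin on that is 0.6 kcal/mol, the span's greatest distance from the median; the margin takes up the spread of the shift: how near a continuum model comes to a real solvent is another matter; with 0.6 kcal/mol of margin on 0.9 kcal/mol, eight cases of ten share the sign of the shift, while its size runs from -1.3 kcal/mol to -0.3 kcal/mol.

Taking this step as the case, 31.8 kcal/mol less 0.9 kcal/mol is 30.9 kcal/mol; computed in the conductor-like model of toluene, the barrier is 30.6 kcal/mol, and that leaves 0.3 kcal/mol, inside the margin; the barrier in the gas phase, left as it is, lies 1.2 kcal/mol from the value computed in the conductor-like model of toluene.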